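What happens to the four-membered ring in this molecule, and how high is the barrier to opening it?

Start with the reaction as drawn, `CO[C:9]1=[CH:6][C@H:4](c2cccnc2)[C:7]1=O>>CO[C:9](/[CH:6]=[CH:4]\c1cccnc1)=[C:7]=O`, and with the groups around its reacting atoms. The step drawn here, read from left to right, is an electrocyclic ring opening of a cyclobutenone to a vinylketene.

Take the reactant one atom at a time. Its ring holds four carbons: C9, C6, C4 and C7. C9 carries a methoxy group through the methoxy oxygen and is doubly bonded to C6, which bears one hydrogen. C4 is the stereocentre of the ring. It bears one hydrogen and a pyridine ring, joined through the carbon two bonds from the ring nitrogen. C7 is the carbonyl carbon, and single bonds link it to both C4 and C9.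

Now look at the bonds that change. C7-C4 breaks, and it is the one bond lost between these atoms. No new connection between atoms appears, and the other three changes are changes of order. C7-C9 rises to a double bond, C6-C4 rises to a double bond, and C9-C6 drops to a single bond.

The product is an open chain. C7 now bears two double bonds, one to its oxygen and one to C9, and C9 bears the methoxy group on that ketene unit. C4 is no longer a stereocentre, and its new double bond to C6 is drawn with C9 and the pyridine ring on the same side.

Electronic energies in the gas phase, barriers from the minimum at the reactant end of the path; both levels on geometries from B3LYP-D3(BJ)/def2-SVP. This step's barrier is 29.2 kcal/mol at B3LYP-D3(BJ)/def2-SVP and 27.5 kcal/mol at B3LYP-D3(BJ)/def2-TZVP: it moves by -1.7 kcal/mol. For that change the class's median is -1.4 kcal/mol over 91 steps computed alike; eight of ten lie between -1.9 kcal/mol and -1.1 kcal/mol; this step lies inside that span. In eight of ten or more of these steps the class's median, added to the barrier at B3LYP-D3(BJ)/def2-SVP, gave the barrier at B3LYP-D3(BJ)/def2-TZVP to within 0.5 kcal/mol: on a next step of the class computed alike allow for that much. On this step itself 29.2 kcal/mol with the median added gives 27.8 kcal/mol, 0.3 kcal/mol from the 27.5 kcal/mol at B3LYP-D3(BJ)/def2-TZVP: within that allowance.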